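In `CC(=O)c1ccc([C:9]2=[C:7](Cl)[C:1](=[O:8])[C:6](=[O:5])[O:10]2)cc1>>CC(=O)c1ccc([C:9]([C:7](Cl)=[C:1]=[O:8])=[O:10])cc1.[C-:6]#[O+:5]` two bonds have to break, O10-C6 and C6-C1, and no new bond has to form between atoms that start apart. Both breaks fall on C6, so that carbon leaves with O5 as carbon monoxide.

What surrounds these two bonds in the reactant? `CC(=O)c1ccc([C:9]2=[C:7](Cl)[C:1](=[O:8])[C:6](=[O:5])[O:10]2)cc1` is a five-membered ring of O10, C6, C1, C7 and C9. C6 is the carbonyl carbon of a cyclic ester, with O5 as its carbonyl oxygen and O10 as its ring oxygen. C1 is a ketone carbon bearing O8, next to C6. C7 carries the chlorine, C9 carries a benzene ring with an acetyl group para to C9, and C7 and C9 are joined by the ring's double bond.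

What becomes of the atoms that remain? They form the open chain of `CC(=O)c1ccc([C:9](=[O:10])[C:7](Cl)=[C:1]=[O:8])cc1`, which runs O10, C9, C7, C1, O8. O10 has C9 as its one neighbour, and O10-C9 rises to a double bond. C7-C9 drops to a single bond, and C1-C7 rises to a double bond. C1 thus ends with two double bonds, to C7 and to O8, as the central carbon of a ketene. The chlorine stays on C7, and the benzene ring stays on C9.

And the atoms that depart? `[C-:6]#[O+:5]` holds C6 and O5 alone, with a formal minus on C6 and a formal plus on O5. C6-O5 rises to a triple bond.

One saddle point separates the ring from the two fragments. How high does it stand?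

No structure was relaxed in a solvent: each number there rests on single points at the gas-phase geometries and is set against the gas phase; energies are electronic, at B3LYP-D3(BJ)/def2-SVP, the barrier counted from the minimum at the reactant end of the path; 0.5 kcal/mol or less counts as about the same. For this loss of carbon monoxide the calculation gives a barrier of 35.0 kcal/mol in the gas phase.

With the conductor-like model, acetonitrile raises the barrier by 2.6 kcal/mol; toluene raises it by 1.4 kcal/mol. With SMD, acetonitrile raises the barrier by 3.9 kcal/mol; toluene raises it by 2.5 kcal/mol. Between the conductor-like model and SMD the barrier differs most for acetonitrile: by 1.3 kcal/mol, SMD's being the higher.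

The charges are IAO charges. The labelled atoms are the ring atoms O10, C6, C1, C7 and C9 and the carbonyl oxygens O5 and O8; at them O10-C6 and C6-C1 break, O10-C9 and C1-C7 rise to double bonds, C6-O5 rises to a triple bond, C7-C9 drops to a single bond, and C1-O8 is drawn double on both sides. At the transition state the labelled atoms bear about as much charge, signs aside, as at the reactant end of the path. In every 100 steps computed alike whose labelled atoms bear about as much charge, signs aside, at the transition state, acetonitrile in the conductor-like model lowers the barrier in 46, raises it in 18 and leaves it about the same in 36: this step belongs to the 18 with the higher barrier; in SMD acetonitrile raises this step's barrier.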